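Which bonds change in `CC[C:7]#[N+:4][N-:3]C.[CH:8]#[CH:5]>>CC[c:7]1[n:4][n:3](C)[cH:5][cH:8]1`, and what does the calculation give for its barrier? The molecule `CC[C:7]#[N+:4][N-:3]C` carries an ethyl group on C7 and a methyl group on N3, and the alkyne `[CH:8]#[CH:5]` has one hydrogen on each of C5 and C8. As drawn, from left to right, this step is a 1,3-dipolar cycloaddition of a nitrile imine to an alkyne. In the first molecule, C7 is triple-bonded to N4, which bears a formal positive charge, and N3 bears a formal negative charge. Two bonds form: C7-C8 joins the carbon bearing the ethyl group to one alkyne carbon, and N3-C5 joins the nitrogen bearing the methyl group to the other. C7-N4 and C8-C5, both triple as drawn, become bonds of the new ring. The product `CCc1ccn(C)n1` is a five-membered ring with two adjacent nitrogen atoms and no formal charge. Nothing was optimised in a solvent model: the gas-phase geometries are kept, and the energy in such a model is computed on them as they are; the zero of every barrier is the separated molecules; one level serves throughout, B3LYP-D3(BJ)/def2-SVP, and the energies are electronic. From the gas phase to a conductor-like polarizable continuum model of toluene this step's barrier goes from 3.7 kcal/mol to 4.6 kcal/mol; the shift with the change of medium is +0.9 kcal/mol. In the class as counted, 341 steps, a median shift of +1.2 kcal/mol is found, and a span of +0.8 kcal/mol to +1.7 kcal/mol for eight of ten; this step belongs to those counted and lies within that span. If a further step of this class is in question, the barrier in the conductor-like model of toluene is estimated as the one in the gas phase plus 1.2 kcal/mol; the margin that goes with the estimate is 0.5 kcal/mol, the farthest that the span runs from its median; what the margin covers is the shift's spread among the counted steps, not a model's error. Worked through for this step, 3.7 kcal/mol plus 1.2 kcal/mol equals 4.9 kcal/mol; the calculation in the conductor-like model of toluene gives 4.6 kcal/mol; the gap, 0.3 kcal/mol, lies inside the margin; without the 1.2 kcal/mol of the rule the gap is 0.9 kcal/mol.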